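Student: What has to happen for the four-membered ring in `CC1=C(O)[C@H](O)[C@H]1C` to open, and how high is the hill?

Read the drawn structure before anything else. With labels the reactant is `C[C@H:4]1[C:2](C)=[C:1](O)[C@@H:7]1O`. The ring holds four carbons: C1, C2, C4 and C7. C1 and C2 share the double bond of the ring; C1 carries a hydroxyl group and C2 a methyl group. The other two ring carbons are saturated. C7 carries a hydroxyl group and a hydrogen, C4 a methyl group and a hydrogen. The product, `C/[CH:4]=[C:2](C)\[C:1](O)=[CH:7]/O`, is an open chain made of the same four carbons with the same groups on them.

Setting the two drawings side by side gives the list of changes. C7-C4 breaks, and this is the only bond that is lost outright. C1-C7 rises to a double bond. C1-C2 drops to a single bond. C2-C4 rises to a double bond. The four reacting atoms are the ring itself, so the transition state is a ring of four atoms.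

Now to what somebody would say who has only these drawings. The forecaster reasoned that the hydroxyl group on C7 gives electron density from its oxygen lone pairs into the developing allylic system. It reasoned that this help should bring the barrier below that of a ring without substituents. The methyl group on C4 was thought to matter hardly at all for the barrier, and the groups on C1 and C2 were thought to be spectators. The forecaster expected energy to be released on opening, and it argued that this should place the transition state rather near the reactant. For the breaking bond it pictured a stretched contact between C7 and C4 with the two end carbons beginning to twist.

Turn to the saddle point itself, and begin with the breaking bond. The calculation gives a C7-C4 distance of 2.28 Å at the transition state. On this distance, the forecast of 2.13 Å for C7-C4 is 0.15 Å shorter than the calculated value and counts as a hit. To ask how much bonding remains there we need a convention: the charges are IAO charges and the bond orders are of Wiberg's kind, in the IAO basis, at B3LYP-D3(BJ)/def2-SVP on the data set's geometries. The calculation gives a C7-C4 bond order of 0.50 at the transition state, and C7-C4 has made 51% of its change in bond order. The other three ring bonds can be read in the same picture: the calculation finds a C1-C7 bond order of 1.27, a C1-C2 bond order of 1.46 and a C2-C4 bond order of 1.31. Does the break leave charge on one of its two carbons? The calculation puts a charge of 0.02 e on C7 and a charge of -0.13 e on C4. On where this structure stands between the two sides, the saddle point is central.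

Only now the energies, and a word on how they are given: the level is B3LYP-D3/TZVP in the gas phase and the energies are given in electronic energy, unless something else is named; a barrier is counted from the reactant as the data set optimised it on its own. The energies are the RGD1 data set's own, at B3LYP-D3/TZVP; the set assigned the saddle point to this reaction with a trained classifier and reports no path followed from it at a DFT level; bond orders and charges are ours, at B3LYP-D3(BJ)/def2-SVP on the data set's geometries. The data set lists this step in the opposite direction: the side told here as the reactant is the one that it lists as the product, and the barrier told here is counted from the data set's own energies of the saddle point and of that side.

For the opening of the ring the calculation gives a 41.7 kcal/mol barrier in electronic energy at B3LYP-D3/TZVP in the gas phase (above the reactant as the data set optimised it on its own). On this height, the blind forecast of 27.0 kcal/mol for the barrier in electronic energy at B3LYP-D3/TZVP in the gas phase (above the reactant as the data set optimised it on its own) lies 14.7 kcal/mol under the calculated value. How do ring and open chain compare? The calculation gives a reaction energy of -4.4 kcal/mol in electronic energy at B3LYP-D3/TZVP in the gas phase (between the molecules of the two sides, each as the data set optimised it on its own). For closing the chain back to the ring, the calculation gives a reverse barrier in electronic energy at B3LYP-D3/TZVP in the gas phase (above the product as the data set optimised it on its own) that comes to 46.1 kcal/mol.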